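Two bonds have to be made and one has to be broken in `[C-:7]#[O+:8].C[O:4][C:1](=O)C=O>>C[O:4][C:7](=[O:8])[C:1](=O)C=O`: C1-C7 and C7-O4 form, and C1-O4 breaks. C1 is the ester carbon of `C[O:4][C:1](=O)C=O`, joined to the methoxy oxygen O4, to a carbonyl oxygen and to the aldehyde carbon. C7 is the carbon of `[C-:7]#[O+:8]`, and O8 is its oxygen. As drawn, C7 and O8 share a triple bond on the left and a double bond on the right.

On the right, C7 carries O8, O4 and C1. C1 trades O4 for C7, so its count of neighbours stays at three. It keeps its carbonyl oxygen and its aldehyde group on both sides of the arrow, and the methyl group stays on O4. The bonds that form or break all run among C1, C7 and O4. In the transition state these three atoms make a three-membered ring, and C7-O8 lies outside it.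

To follow the three bonds along the path there are their lengths, and bond orders are Wiberg bond orders in the IAO basis. Three questions are open. Where does the transition state lie? How high is it? Do the bonds change together or one after the other?

The path has a height as well as a geometry, and energies are given in electronic energy at B3LYP-D3(BJ)/def2-SVP in the gas phase, unless something else is named, and a barrier is counted from the complex of the two partners. The place to look is the set of three atoms C1, C7 and O4, and the distances among them. 25% into the stretch of the path in which the bonds change, the electronic energy at B3LYP-D3(BJ)/def2-SVP in the gas phase stands at 38.3 kcal/mol above the complex of the two partners; C1-C7 is 1.80 Å long (bond order 0.45), C7-O4 is 2.14 Å long (0.18), C1-O4 is 1.49 Å long (0.80).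

Where, then, is the transition state? The transition state lies at 41% of the stretch of the path in which the bonds change, and judged by how far the bond changes have come, the transition state is central.

How high is this saddle point? The climb to it comes out as a 49.0 kcal/mol barrier in electronic energy above the complex of the two partners at B3LYP-D3(BJ)/def2-SVP in the gas phase. Beside it stands a 55.1 kcal/mol barrier in electronic energy above the complex of the two partners at ωB97M-V/def2-TZVP//B3LYP-D3(BJ)/def2-SVP in the gas phase.

Do the bonds change together or one after the other? Each bond can be given its own place on the path: C1-C7 reaches half of its change at 25% of the stretch of the path in which the bonds change; C1-O4 reaches half of its change at 36% of that stretch; C7-O4 reaches half of its change at 52% of that stretch. For the sequence, along the path C7-O4 lags behind C1-C7, and along the path C7-O4 lags behind C1-O4.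

The bond to watch now is C7-O4, the new link between the carbon of the former carbon monoxide and the methoxy oxygen. Beside it stands C1-O4, the link that is being given up. 75% into the stretch of the path in which the bonds change, the electronic energy at B3LYP-D3(BJ)/def2-SVP in the gas phase stands at 20.3 kcal/mol above the complex of the two partners; C1-C7 is 1.51 Å long (bond order 0.88), C7-O4 is 1.40 Å long (0.92), C1-O4 is 2.11 Å long (0.11).

At 75% of that stretch the path is not yet at its end: the energy there lies 16.0 kcal/mol above the minimum at the product end of the path. The calculation gives a reaction energy of 4.3 kcal/mol in electronic energy between the minima at the two ends of the path at B3LYP-D3(BJ)/def2-SVP in the gas phase.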